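`C[BH-:9](C)[N+:6](c1ccc(Br)cc1)=[CH2:5]`

Let us begin with what the drawing gives us. B9 carries two methyl groups and the hydrogen H9, its fourth bond goes to N6, and the formal negative charge stands on it. N6 carries the formal positive charge, an aryl ring with a bromine para to the nitrogen, and a double bond to C5. C5 is a methylene end with two hydrogens of its own. So the chain of atoms from H9 to C5 runs through B9 and N6.

Let us write the step out in full: `C[BH-:9](C)[N+:6](c1ccc(Br)cc1)=[CH2:5]>>C[B:9](C)[N:6](c1ccc(Br)cc1)[CH3:5]`.

As drawn, from left to right, this step is a hydride shift from boron to carbon in the Lewis adduct of a borane and an imine. The step starts from the Lewis adduct of the borane and the imine, and the B-N bond stays; the saddle point and the path are computed here for that adduct alone, in the gas phase.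

Reading across the arrow, H9-C5 forms and B9-H9 breaks. C5-N6 drops to a single bond, which leaves C5 as a third methyl group in the molecule, and on the right both formal charges are gone. B9 then has three neighbours, the two methyl carbons and N6, and the bromine and the aryl ring stand on the right as they stand on the left.

Now we fix on the board how we count. Unless something else is named, an energy here is an electronic energy at B3LYP-D3(BJ)/def2-SVP in the gas phase and a barrier is counted from the minimum at the reactant end of the path. Bond orders are Wiberg bond orders in the IAO basis.

We walk along the path from the reactant end, with our eyes on H9, B9 and C5. Where does the transition state lie? The transition state lies at 20% of the stretch of the path in which the bonds change. And how far have the bonds H9-C5 and B9-H9 changed at that saddle point, taken over both? The two forming and breaking bonds have made 14% of their change in bond order at the transition state, on average: by that measure (under 40% early, over 60% late) it is early; where it lies on the way, in per cent of the stretch, is another measure.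

How high does the saddle point stand? For the climb the calculation gives a barrier of 23.4 kcal/mol in electronic energy above the minimum at the reactant end of the path at B3LYP-D3(BJ)/def2-SVP in the gas phase. Right beside it we set a barrier of 24.1 kcal/mol in electronic energy above the minimum at the reactant end of the path at ωB97M-V/def2-TZVP//B3LYP-D3(BJ)/def2-SVP in the gas phase. Along the path the bonds change in one stage.

Now the atom to watch is H9, with its bonds to B9 and to C5. What are the lengths of H9-C5 and B9-H9, with H9 on its way from B9 to C5? At 26% of the stretch of the path in which the bonds change, the electronic energy at B3LYP-D3(BJ)/def2-SVP in the gas phase is 23.2 kcal/mol above the minimum at the reactant end of the path, with H9-C5 at 1.88 Å (bond order 0.13), B9-H9 at 1.27 Å (0.74).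

We stay with H9-C5 and B9-H9: at 99% of that stretch the energy is -12.9 kcal/mol, with H9-C5 at 1.12 Å (bond order 0.89), B9-H9 at 1.98 Å (0.04).

From the point at 99% of that stretch the energy has 26.3 kcal/mol yet to fall to the minimum at the product end of the path. The whole step carries a reaction energy of -39.2 kcal/mol in electronic energy between the minima at the two ends of the path at B3LYP-D3(BJ)/def2-SVP in the gas phase.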